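`C[C@@H:7]([CH3:3])[Se@@:4](c1ccc(C(F)(F)F)cc1)=[O:2]`

On the board we have a selenium atom, Se4, with three things on it: the oxygen O2, a benzene ring with a trifluoromethyl group para to the selenium, and the carbon C7. C7 is a secondary carbon. It holds one hydrogen, a methyl group that stays out of the change, and C3, a second methyl carbon. One of the hydrogens on C3 is named H3. So O2 and H3 are separated by the chain through Se4, C7 and C3.

Let us write the step out in full: `C[C@@H:7]([CH3:3])[Se@@:4](c1ccc(C(F)(F)F)cc1)=[O:2]>>C[CH:7]=[CH2:3].FC(F)(F)c1ccc([Se:4][OH:2])cc1`. Reading across, the H3-O2 bond forms, the H3-C3 bond breaks, the C7-Se4 bond breaks, Se4-O2 drops to a single bond, and C3-C7 rises to a double bond. On the right we find the alkene and a selenium compound in which Se4 keeps its aryl ring and holds O2, now carrying the former H3.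

As drawn, from left to right, this step is a selenoxide syn elimination.

The saddle point and the minima on both sides are optimised at B3LYP-D3(BJ)/def2-SVP, and each other level we discuss is a single point on those geometries. How high is the barrier at each level? How far apart do the levels put it, and what happens to the energy between the two sides? Before any number, we fix our convention: energies are given in electronic energy at B3LYP-D3(BJ)/def2-SVP in the gas phase, unless something else is named, and a barrier is counted from the reactant at its lowest located minimum.

We take the shifts in turn. The first change is to the basis set alone: set against B3LYP-D3(BJ)/def2-SVP, B3LYP-D3(BJ)/def2-TZVP//B3LYP-D3(BJ)/def2-SVP raises the barrier, counted from the reactant at its lowest located minimum, by 2.8 kcal/mol, both in electronic energy in the gas phase. Now a different basis set again: set against B3LYP-D3(BJ)/def2-SVP, B3LYP/6-31G(d)//B3LYP-D3(BJ)/def2-SVP raises the barrier, counted from the reactant at its lowest located minimum, by 2.0 kcal/mol, both in electronic energy in the gas phase (this shift includes the effect of dropping the dispersion correction). Staying on that basis set, we change the functional: set against B3LYP-D3(BJ)/def2-SVP, M06-2X/6-31G(d)//B3LYP-D3(BJ)/def2-SVP raises the barrier, counted from the reactant at its lowest located minimum, by 6.9 kcal/mol, both in electronic energy in the gas phase. We finish with a different functional on the basis set of the geometry's own level: set against B3LYP-D3(BJ)/def2-SVP, PBE0-D3(BJ)/def2-SVP//B3LYP-D3(BJ)/def2-SVP raises the barrier, counted from the reactant at its lowest located minimum, by 1.9 kcal/mol, both in electronic energy in the gas phase.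

Now we write the barriers themselves on the board, in the same order. Our starting entry is a 17.1 kcal/mol barrier in electronic energy above the reactant at its lowest located minimum at B3LYP-D3(BJ)/def2-SVP in the gas phase. Beside it we put a 19.9 kcal/mol barrier in electronic energy above the reactant at its lowest located minimum at B3LYP-D3(BJ)/def2-TZVP//B3LYP-D3(BJ)/def2-SVP in the gas phase. The next entry is a 19.1 kcal/mol barrier in electronic energy above the reactant at its lowest located minimum at B3LYP/6-31G(d)//B3LYP-D3(BJ)/def2-SVP in the gas phase. Under that goes a 24.0 kcal/mol barrier in electronic energy above the reactant at its lowest located minimum at M06-2X/6-31G(d)//B3LYP-D3(BJ)/def2-SVP in the gas phase. The column closes with a 19.0 kcal/mol barrier in electronic energy above the reactant at its lowest located minimum at PBE0-D3(BJ)/def2-SVP//B3LYP-D3(BJ)/def2-SVP in the gas phase.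

What about the two ends of the step? On one side stands `CC(C)[Se@](=O)c1ccc(C(F)(F)F)cc1`, on the other the separate molecules `C=CC` and `O[Se]c1ccc(C(F)(F)F)cc1`. The calculation has a 3.8 kcal/mol reaction energy in electronic energy between the separate, relaxed molecules of the two sides at B3LYP-D3(BJ)/def2-SVP in the gas phase. Our second entry here is a 4.3 kcal/mol reaction energy in electronic energy between the separate, relaxed molecules of the two sides at B3LYP-D3(BJ)/def2-TZVP//B3LYP-D3(BJ)/def2-SVP in the gas phase. Then we note a 0.4 kcal/mol reaction energy in electronic energy between the separate, relaxed molecules of the two sides at B3LYP/6-31G(d)//B3LYP-D3(BJ)/def2-SVP in the gas phase. Below it stands a 4.7 kcal/mol reaction energy in electronic energy between the separate, relaxed molecules of the two sides at M06-2X/6-31G(d)//B3LYP-D3(BJ)/def2-SVP in the gas phase. The final entry is a 7.6 kcal/mol reaction energy in electronic energy between the separate, relaxed molecules of the two sides at PBE0-D3(BJ)/def2-SVP//B3LYP-D3(BJ)/def2-SVP in the gas phase.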